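Look at what sits on the reacting atoms in `[CH2:4]=[CH2:7].C[NH:5][C:2](=O)C#N>>C[NH:5][CH2:7][CH2:4][C:2](=O)C#N`: C4 and C7 are the two methylene ends of ethene, each with two hydrogens and nothing else; C2 is the carbonyl carbon of an amide and also carries a cyano group; N5 is the amide nitrogen, with a methyl group and one hydrogen on it. A carbon-carbon bond forms, a carbon-nitrogen bond forms, a carbon-nitrogen bond breaks and a carbon-carbon double bond becomes a single bond: this step and the other members of its class, steps that start from two molecules, taken from a public data set and computed anew, share this pattern of bonds. The class takes in which changing bonds share an atom and leaves out all else in a structure; in size the members go up to 10 non-hydrogen atoms. Two molecules go in, ethene and the amide, and one comes out. The bond that breaks is N5-C2, the amide bond itself. Ethene offers one carbon to each of the atoms parted there: C4 pairs with C2 and C7 pairs with N5. C7-C4 drops to a single bond. At the saddle point, C2, N5, C7 and C4 make a ring of four atoms. In the product the two carbons of ethene sit between C2 and N5, which were neighbours in the amide, with C4-C2 and C7-N5 as the new bonds. C2 now bears C4 beside its oxygen and cyano group, a carbonyl carbon with no nitrogen on it, and N5 bears C7 beside its methyl group and hydrogen, an amine nitrogen. On geometries from B3LYP-D3(BJ)/def2-SVP throughout: electronic energies in the gas phase, with barriers from the separated molecules. This step's barrier reads 57.2 kcal/mol at B3LYP/def2-SVP and 50.7 kcal/mol at B3LYP-D3(BJ)/def2-SVP, a move by -6.5 kcal/mol. The 217 steps of its class computed alike show -7.1 kcal/mol in the median for that change, eight of ten between -9.3 kcal/mol and -5.9 kcal/mol: this step lies inside that span. To estimate the barrier at B3LYP-D3(BJ)/def2-SVP of a next step computed alike, take its barrier at B3LYP/def2-SVP, add the median of the class and keep 2.2 kcal/mol as allowance; eight of ten or more of the counted steps lay inside. If nothing is added, this step's barrier at B3LYP/def2-SVP is 6.5 kcal/mol off the one at B3LYP-D3(BJ)/def2-SVP; once the median is added the distance is 0.6 kcal/mol (the sum: 50.1 kcal/mol): within the allowance. This step is one of the 217 steps counted.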